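`F/[CH:2]=[CH:6]/[CH:9]=[CH2:5].N#CCOC(=O)[CH:3]=[CH2:1]`

At the saddle point the reacting atoms C1, C3, C2, C6, C9 and C5 form a ring of six atoms, endo, with the diene s-cis. The diene is `F/[CH:2]=[CH:6]/[CH:9]=[CH2:5]`, which bears fluorine on C2. The alkene is `N#CCOC(=O)[CH:3]=[CH2:1]`, whose ester group stands on C3.

Which bonds change? C5-C1 forms and C2-C3 forms, and the product `N#CCOC(=O)[C@@H:3]1[C@H:2](F)[CH:6]=[CH:9][CH2:5][CH2:1]1` is closed by them. C9-C6 rises to a double bond. C5-C9 drops to a single bond, C6-C2 drops to a single bond, and C1-C3 drops to a single bond.

How high is the saddle point, and what does the reaction give back? A convention comes before any energy: the level is B3LYP-D3(BJ)/def2-SVP in the gas phase and the energies are given in electronic energy, unless something else is named; a barrier is counted from the separated molecules. With its own geometries, the calculation finds a 6.4 kcal/mol barrier in electronic energy above the separated molecules at B3LYP-D3(BJ)/def2-SVP in the gas phase. For the whole step it has a -45.9 kcal/mol reaction energy in electronic energy between the separate, relaxed molecules of the two sides at B3LYP-D3(BJ)/def2-SVP in the gas phase.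

What do other levels make of this saddle point? All structures stay as they were optimised, and each further level only evaluates the energy anew on them.

What comes of the same functional name with another basis set and the correction term left out? The result is a 16.8 kcal/mol barrier in electronic energy above the separated molecules at B3LYP/6-31G(d)//B3LYP-D3(BJ)/def2-SVP in the gas phase. Against the geometry's own level, in electronic energy in the gas phase, the change from B3LYP-D3(BJ)/def2-SVP to B3LYP/6-31G(d)//B3LYP-D3(BJ)/def2-SVP raises the barrier, counted from the separated molecules, by 10.3 kcal/mol.

What if only the basis set is exchanged? Computed that way, the step has an 11.6 kcal/mol barrier in electronic energy above the separated molecules at B3LYP-D3(BJ)/def2-TZVP//B3LYP-D3(BJ)/def2-SVP in the gas phase. Here in electronic energy in the gas phase, the change from B3LYP-D3(BJ)/def2-SVP to B3LYP-D3(BJ)/def2-TZVP//B3LYP-D3(BJ)/def2-SVP raises the barrier, counted from the separated molecules, by 5.1 kcal/mol. The energy of the whole step appears as a -38.5 kcal/mol reaction energy in electronic energy between the separate, relaxed molecules of the two sides at B3LYP-D3(BJ)/def2-TZVP//B3LYP-D3(BJ)/def2-SVP in the gas phase.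

Next in the row stands a level of another family. It yields an 11.4 kcal/mol barrier in electronic energy above the separated molecules at M06-2X/6-311+G(d,p)//B3LYP-D3(BJ)/def2-SVP in the gas phase, beside a -47.8 kcal/mol reaction energy in electronic energy between the separate, relaxed molecules of the two sides at M06-2X/6-311+G(d,p)//B3LYP-D3(BJ)/def2-SVP in the gas phase. As for the difference, in electronic energy in the gas phase, the change from B3LYP-D3(BJ)/def2-SVP to M06-2X/6-311+G(d,p)//B3LYP-D3(BJ)/def2-SVP raises the barrier, counted from the separated molecules, by 4.9 kcal/mol.

Two range-separated levels remain. For one of them, in electronic energy in the gas phase, the change from B3LYP-D3(BJ)/def2-SVP to ωB97X-D/def2-SVP//B3LYP-D3(BJ)/def2-SVP raises the barrier, counted from the separated molecules, by 4.3 kcal/mol. For the other, in electronic energy in the gas phase, the change from B3LYP-D3(BJ)/def2-SVP to ωB97M-V/def2-TZVP//B3LYP-D3(BJ)/def2-SVP raises the barrier, counted from the separated molecules, by 7.8 kcal/mol.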